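`[Cl:2][C:6][Cl:1].CC(C)(c1c(F)c(F)c(F)c(F)c1F)[C:5]#[CH:3]`

Two chlorine atoms, Cl1 and Cl2, sit on C6 of `[Cl:2][C:6][Cl:1]`, and this carbon carries two bonds and no other substituent. In `CC(C)(c1c(F)c(F)c(F)c(F)c1F)[C:5]#[CH:3]` the reacting atoms are the alkyne carbons C3 and C5, joined by a triple bond. C3 is the terminal alkyne carbon and bears one hydrogen. C5 bears a carbon with two methyl groups, and that same carbon is bonded to a pentafluorophenyl group, a benzene ring with fluorine on all five remaining ring positions. Two of these five fluorine atoms stand on the ring carbons next to the point of attachment. The step as drawn is `[Cl:2][C:6][Cl:1].CC(C)(c1c(F)c(F)c(F)c(F)c1F)[C:5]#[CH:3]>>CC(C)(c1c(F)c(F)c(F)c(F)c1F)[C:5]1=[CH:3][C@:6]1([Cl:2])[Cl:1]`. As drawn, from left to right, this step is an addition of a singlet carbene to an alkyne (a cyclopropene forms).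

The left side holds two separate molecules, the carbene and the alkyne; the right side holds one, `CC(C)(c1c(F)c(F)c(F)c(F)c1F)[C:5]1=[CH:3][C@:6]1([Cl:2])[Cl:1]`. Its three-membered ring consists of C3, C5 and C6. Two bonds form, C6-C3 and C6-C5, both at the carbene carbon, and the drawing marks no bond as broken. C3-C5, a triple bond on the left, is a double bond in the ring. In the product C6 is the saturated ring carbon, with four single bonds and both chlorine atoms on it. C3 and C5 are the two alkene carbons of the ring, the one with its hydrogen, the other with the side chain. Every atom of both reactants appears in the product.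

Both levels are run on one set of geometries, from B3LYP-D3(BJ)/def2-SVP; the energies are electronic, in the gas phase; a reaction energy is the difference between the separate, relaxed molecules of the two sides. For this step the calculation gives a reaction energy of -75.6 kcal/mol at B3LYP-D3(BJ)/def2-SVP and of -69.3 kcal/mol at ωB97M-V/def2-TZVP, a shift of +6.3 kcal/mol. Over 239 counted steps of this class, the same change of level shifts the reaction energy by +6.1 kcal/mol in the median, by +5.0 kcal/mol to +7.3 kcal/mol in eight of ten; among those counted, this step lies inside that span. For a further step in this class, the estimate of the reaction energy at ωB97M-V/def2-TZVP is the value at B3LYP-D3(BJ)/def2-SVP plus 6.1 kcal/mol, give or take 1.2 kcal/mol, that span's farthest reach from its median; what the margin covers is the shift's spread among the counted steps, not the error of either level. Applied to this step, the rule turns -75.6 kcal/mol into -69.5 kcal/mol (plus 6.1 kcal/mol); the value computed at ωB97M-V/def2-TZVP is -69.3 kcal/mol; the difference, 0.2 kcal/mol, is inside the margin.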